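`C[C:6]([O:9][C@H:3](c1ccc(O)cc1)[CH:5]=[CH2:4])=[CH2:1]`

A: On C3 sit a para-hydroxyphenyl group, a hydrogen, O9 and the vinyl carbon C5. C6, the other neighbour of O9, carries a methyl group and the methylene end C1. The step as drawn: `C[C:6]([O:9][C@H:3](c1ccc(O)cc1)[CH:5]=[CH2:4])=[CH2:1]>>C[C:6](=[O:9])[CH2:1][CH2:4]/[CH:5]=[CH:3]\c1ccc(O)cc1`.

B: Then what has to change between those two structures?

A: C1-C4 forms and O9-C3 breaks. C6-O9 rises to a double bond, which makes C6 the carbon of a carbonyl group, still with its methyl group. C3-C5 rises to a double bond, and the para-hydroxyphenyl group stays on C3. C1-C6 and C5-C4 each drop to a single bond. As drawn, from left to right, this step is a Claisen-type [3,3]-sigmatropic rearrangement of an allyl vinyl or allyl aryl ether, sulfide or amine.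

B: Where do the structures come from?

A: The saddle point and the minima on both sides were optimised at B3LYP-D3(BJ)/def2-SVP, and every other level is a single point on those geometries. At the saddle point, the reacting atoms form a ring of six atoms, a chair.

B: Two questions, then. How high is the barrier at the geometry's own level, and what do the other levels make of the same structures?

A: The setting, unless another is named: electronic energy, B3LYP-D3(BJ)/def2-SVP, the gas phase, with a barrier measured from the reactant at its lowest located minimum. The calculation gives a barrier that comes to 24.8 kcal/mol in electronic energy above the reactant at its lowest located minimum at B3LYP-D3(BJ)/def2-SVP in the gas phase.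

B: Keep the basis set and change the functional: what comes out?

A: That single point yields a barrier that comes to 32.3 kcal/mol in electronic energy above the reactant at its lowest located minimum at ωB97X-D/def2-SVP//B3LYP-D3(BJ)/def2-SVP in the gas phase.

B: And with another functional and another basis set?

A: There the step has a barrier that comes to 31.8 kcal/mol in electronic energy above the reactant at its lowest located minimum at ωB97M-V/def2-TZVP//B3LYP-D3(BJ)/def2-SVP in the gas phase.

B: Now the reaction energies, in the same order of levels.

A: The geometry's own level has a reaction energy of -22.1 kcal/mol in electronic energy between the reactant and the product, each at its lowest located minimum at B3LYP-D3(BJ)/def2-SVP in the gas phase. Next comes a reaction energy of -23.2 kcal/mol in electronic energy between the reactant and the product, each at its lowest located minimum at ωB97X-D/def2-SVP//B3LYP-D3(BJ)/def2-SVP in the gas phase. Then stands a reaction energy of -20.2 kcal/mol in electronic energy between the reactant and the product, each at its lowest located minimum at ωB97M-V/def2-TZVP//B3LYP-D3(BJ)/def2-SVP in the gas phase.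

B: Back to the barrier. How far does each single point lie from the geometry's own level, taking the same basis set again to begin with?

A: From B3LYP-D3(BJ)/def2-SVP to ωB97X-D/def2-SVP//B3LYP-D3(BJ)/def2-SVP the barrier, counted from the reactant at its lowest located minimum, rises by 7.5 kcal/mol; both barriers are in electronic energy in the gas phase.

B: And for the remaining level?

A: From B3LYP-D3(BJ)/def2-SVP to ωB97M-V/def2-TZVP//B3LYP-D3(BJ)/def2-SVP the barrier, counted from the reactant at its lowest located minimum, rises by 7.0 kcal/mol; both barriers are in electronic energy in the gas phase.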